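`O=[S@:2]1[O:9][CH2:1][CH:4]=[CH:8][C@@H:3]1c1ccco1`

Start with the bonds to be made and broken: C3-S2 and C1-O9 break, C3-C8 and C4-C1 rise to double bonds, C8-C4 drops to a single bond and O9-S2 rises to a double bond, in this reaction as drawn: `O=[S@:2]1[O:9][CH2:1][CH:4]=[CH:8][C@@H:3]1c1ccco1>>O=[S:2]=[O:9].c1coc(/[CH:3]=[CH:8]/[CH:4]=[CH2:1])c1`. As drawn, from left to right, this step is a retro-hetero-Diels-Alder loss of sulfur dioxide from a sultine to a diene. What are you looking at on the left? The reactant `O=[S@:2]1[O:9][CH2:1][CH:4]=[CH:8][C@@H:3]1c1ccco1` is a six-membered ring of S2, O9, C1, C4, C8 and C3. S2 carries a further oxygen, doubly bonded and outside the ring, and S2 is drawn as a stereocentre. C1 is a methylene carbon bonded to O9. C4 and C8 are the alkene carbons of the ring, each with one hydrogen. And C3? It carries one hydrogen and a furan ring, joined through the furan carbon next to the furan oxygen, and it is drawn as a stereocentre too. What stands on the right? You have two separate molecules. One is sulfur dioxide, `O=[S:2]=[O:9]`, made up of S2, O9 and the further oxygen. The other is the diene `[CH2:1]=[CH:4]/[CH:8]=[CH:3]/c1ccco1`, an open chain of C1, C4, C8 and C3. C1 is its methylene end, C3 bears the furan ring, and the C3-C8 double bond is drawn trans. The energies are electronic, in the gas phase; one set of geometries, optimised at B3LYP-D3(BJ)/def2-SVP, serves both levels; a reaction energy is the difference between the separate, relaxed molecules of the two sides. This step's reaction energy reads 5.4 kcal/mol at M06-2X/def2-TZVP and 4.2 kcal/mol at ωB97M-V/def2-TZVP; that is a shift of -1.2 kcal/mol. Among the 326 steps counted for this class, the same change of level shifts the reaction energy by -2.0 kcal/mol in the median, by -2.5 kcal/mol to -1.1 kcal/mol in eight of ten; this step, one of those counted, lies inside that span. Given a further step of the class, the class's rule gives its reaction energy at ωB97M-V/def2-TZVP as the one at M06-2X/def2-TZVP less 2.0 kcal/mol; the margin is 0.9 kcal/mol (how far the span above reaches from its median); the margin is on the shift between the two levels alone, not on how accurate either level is. Worked on this step, 5.4 kcal/mol less 2.0 kcal/mol makes 3.4 kcal/mol; the value computed at ωB97M-V/def2-TZVP is 4.2 kcal/mol; 0.8 kcal/mol apart, inside the margin.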